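Start with the groups at the reacting atoms, which you can read straight off this reaction: `O=[C:5]1[CH:9]=[C:2](C(F)(F)F)[C@@H:6]1c1ccoc1>>O=[C:5]=[CH:9]/[C:2](C(F)(F)F)=[CH:6]/c1ccoc1`. What sits where? The trifluoromethyl group sits on C2, the furan ring and one hydrogen on C6, a carbonyl oxygen on C5, and one hydrogen on C9. The step drawn here, read from left to right, is an electrocyclic ring opening of a cyclobutenone to a vinylketene.

Now look at the ring you start from. How many atoms does it have? Four: C5, C9, C2 and C6, with the ketone carbon C5 bonded to both C9 and C6. Inside that ring, C9 and C2 share the double bond, while C2 and C6 are joined by a single bond, as are C5 and C6. C6 is the one stereocentre as drawn, and the furan ring is joined to it through a ring carbon that has no bond to the furan oxygen.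

Which bonds change? C5-C6 breaks, and the ring opens there. C5-C9 rises to a double bond. C2-C6 rises to a double bond. C9-C2 drops to a single bond. You will find no bond here that joins two atoms that were apart, and the carbon-oxygen double bond is drawn on both sides.

What do you have on the right? An open chain. C5 now bears just the oxygen and C9, each by a double bond. C6, no longer a stereocentre, bears its hydrogen and the furan ring and has a double bond to C2, which keeps the trifluoromethyl group.

Both barriers are electronic energies in the gas phase, counted from the minimum at the reactant end of the path, on geometries from B3LYP-D3(BJ)/def2-SVP. This step's barrier reads 19.8 kcal/mol at B3LYP/def2-SVP and 19.6 kcal/mol at B3LYP-D3(BJ)/def2-SVP, a move by -0.2 kcal/mol. That move has a median of -0.6 kcal/mol in its class (95 steps computed alike) and runs from -1.0 kcal/mol to -0.3 kcal/mol in eight of ten: this step lies over the upper end of that span. The barrier at B3LYP/def2-SVP with the class's median added came within 0.4 kcal/mol of the barrier at B3LYP-D3(BJ)/def2-SVP in eight of ten or more of these steps: allow for as much on a next step of the class. For this step too the sum came within the allowance: 19.2 kcal/mol, 0.4 kcal/mol from its barrier at B3LYP-D3(BJ)/def2-SVP; that allowance is the span's longer side: a step can lie beyond the nearer end of the span and within the allowance; taken as it is, the barrier at B3LYP/def2-SVP misses that at B3LYP-D3(BJ)/def2-SVP by 0.2 kcal/mol; this step is one of the 95 steps counted.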